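How high is the barrier of this step, and which of its many numbers do I quote?

Look at the atoms in `FC(F)(F)Oc1cc[c:8]2c(c1)[c:4]([C:10](=[O:7])[O-:3])[n:6][o:5]2>>[O:7]=[C:10]=[O:3].FC(F)(F)Oc1cc[c:8]([O-:5])c([C:4]#[N:6])c1`. As drawn, a five-membered ring is fused to a benzene ring. C4 in that ring carries the carboxylate carbon C10, whose oxygens are O3 and O7, and C4 is also bonded to N6. N6 is bonded to O5, and O5 sits on the benzene carbon C8. The trifluoromethoxy group stands on the benzene ring, para to C8. The formal negative charge sits on O3 on the left and on O5 on the right. Two bonds must break, C10-C4 and N6-O5, and on the right C4 and N6 make up the cyano group.

As drawn, from left to right, this step is a Kemp decarboxylation, in which a 1,2-benzisoxazole-3-carboxylate loses carbon dioxide in one step as the N-O bond breaks.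

What would you predict from the drawing alone? The forecaster pictured the electron pair left on C4 pushing into the C4-N6 bond. It reasoned that the N6-O5 bond would then be expelled, with its electrons going to O5. The forecaster argued that the trifluoromethoxy group would stabilise the forming charge on O5 by induction. The forecaster reasoned that the medium would stabilise the carboxylate poorly at the start, and that this would keep the barrier low. It also reasoned that a weak bond breaking while strong bonds form should make for an easy fragmentation. The forecaster expected a strongly downhill step overall, since a weak nitrogen-oxygen single bond would give way to a carbon-nitrogen triple bond and the two carbon-oxygen double bonds of carbon dioxide.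

Now we need a convention, since one saddle point can carry several numbers. Here, energies are given in electronic energy at ωB97M-V/def2-TZVP//B3LYP-D3(BJ)/ma-def2-SVP (with p functions on hydrogen) in a conductor-like polarizable continuum model of acetonitrile, unless something else is named, and a barrier is counted from the minimum at the reactant end of the path; the geometries were optimised in that medium too.

The calculation places the saddle point at a barrier of 28.0 kcal/mol in electronic energy above the minimum at the reactant end of the path at ωB97M-V/def2-TZVP//B3LYP-D3(BJ)/ma-def2-SVP (with p functions on hydrogen) in a conductor-like polarizable continuum model of acetonitrile. On the height of that climb, the blind forecast of 16.0 kcal/mol for the barrier in electronic energy above the minimum at the reactant end of the path at ωB97M-V/def2-TZVP//B3LYP-D3(BJ)/ma-def2-SVP (with p functions on hydrogen) in a conductor-like polarizable continuum model of acetonitrile lies 12.0 kcal/mol under the calculated value.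

Now walk along the kinds of energy, keeping the saddle point and the minimum fixed. The first correction brings a barrier of 25.2 kcal/mol in electronic energy with zero-point energy above the minimum at the reactant end of the path at ωB97M-V/def2-TZVP//B3LYP-D3(BJ)/ma-def2-SVP (with p functions on hydrogen) in a conductor-like polarizable continuum model of acetonitrile. One step on stands a barrier of 25.7 kcal/mol in enthalpy above the minimum at the reactant end of the path at ωB97M-V/def2-TZVP//B3LYP-D3(BJ)/ma-def2-SVP (with p functions on hydrogen) in a conductor-like polarizable continuum model of acetonitrile. Then comes a barrier of 24.7 kcal/mol in free energy (harmonic, 1 atm) above the minimum at the reactant end of the path at ωB97M-V/def2-TZVP//B3LYP-D3(BJ)/ma-def2-SVP (with p functions on hydrogen) in a conductor-like polarizable continuum model of acetonitrile. Changing the treatment of the soft vibrations leads to a barrier of 24.8 kcal/mol in free energy (low modes after Grimme, 1 atm) above the minimum at the reactant end of the path at ωB97M-V/def2-TZVP//B3LYP-D3(BJ)/ma-def2-SVP (with p functions on hydrogen) in a conductor-like polarizable continuum model of acetonitrile.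

One choice remains. The standard state is the reference concentration or pressure at which the free energy of a dissolved species is counted. On the molar scale, the calculation has a barrier of 24.7 kcal/mol in free energy (harmonic, 1 M) above the minimum at the reactant end of the path at ωB97M-V/def2-TZVP//B3LYP-D3(BJ)/ma-def2-SVP (with p functions on hydrogen) in a conductor-like polarizable continuum model of acetonitrile. The soft vibrations, treated as before, yield a barrier of 24.8 kcal/mol in free energy (low modes after Grimme, 1 M) above the minimum at the reactant end of the path at ωB97M-V/def2-TZVP//B3LYP-D3(BJ)/ma-def2-SVP (with p functions on hydrogen) in a conductor-like polarizable continuum model of acetonitrile.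

Next, keep the geometries and change only the method used for the energy. Side by side, the barrier in electronic energy above the minimum at the reactant end of the path in a conductor-like polarizable continuum model of acetonitrile, always with the saddle point and the minima on both sides as optimised at B3LYP-D3(BJ)/ma-def2-SVP (with p functions on hydrogen), comes to 20.1 kcal/mol at B3LYP-D3(BJ)/ma-def2-SVP (with p functions on hydrogen), 17.3 kcal/mol at B3LYP-D3(BJ)/def2-TZVP, 29.2 kcal/mol at M06-2X/def2-TZVP and 28.0 kcal/mol at ωB97M-V/def2-TZVP.

Finally, where does the step lead? The path ends with a reaction energy of -24.4 kcal/mol in electronic energy between the minima at the two ends of the path at B3LYP-D3(BJ)/ma-def2-SVP (with p functions on hydrogen) in a conductor-like polarizable continuum model of acetonitrile. The calculation also reports a reaction energy of -25.5 kcal/mol in electronic energy between the minima at the two ends of the path at ωB97M-V/def2-TZVP//B3LYP-D3(BJ)/ma-def2-SVP (with p functions on hydrogen) in a conductor-like polarizable continuum model of acetonitrile. The blind forecast of -38.0 kcal/mol for the reaction energy in electronic energy between the minima at the two ends of the path at ωB97M-V/def2-TZVP//B3LYP-D3(BJ)/ma-def2-SVP (with p functions on hydrogen) in a conductor-like polarizable continuum model of acetonitrile lies 12.5 kcal/mol under the calculated value.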